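Which groups sit on or next to the reacting atoms in `[N-:3]=[N+:2]=[O:7].CCC[C:1]1=[CH:9]CCCC1>>CCC[C@:1]12CCCC[C@H:9]1[O:7][N:2]=[N:3]2`? As drawn, from left to right, this step is a 1,3-dipolar cycloaddition of nitrous oxide to an alkene.

The alkene `CCC[C:1]1=[CH:9]CCCC1` is a six-membered carbon ring with one double bond, C1-C9. C1 bears a propyl group and a ring methylene; C9 bears one hydrogen and the other ring methylene. Nitrous oxide `[N-:3]=[N+:2]=[O:7]` is a chain of three atoms, N3, N2 and O7, with N2 in the middle. N2 carries a formal positive charge and N3 a formal negative charge.

Which bonds change? Two bonds form: O7-C9 joins the oxygen end to the carbon that bears the hydrogen, and N3-C1 joins the terminal nitrogen to the carbon that bears the propyl group. C1-C9 drops to a single bond, and O7-N2 drops to a single bond as well.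

What is new in the product? A five-membered ring of C1, C9, O7, N2 and N3 is fused to the carbon ring, and the formal charges are gone. C1 now bears the propyl group and N3, and C9 bears its hydrogen and O7.

Electronic energies in the gas phase, barriers from the separated molecules; both levels on geometries from B3LYP-D3(BJ)/def2-SVP. Between B3LYP-D3(BJ)/def2-SVP and ωB97M-V/def2-TZVP this step's barrier moves by +5.4 kcal/mol: from 24.2 kcal/mol to 29.6 kcal/mol. The moves of 284 steps computed alike in its class have the median +5.4 kcal/mol; the middle eight tenths reach from +4.5 kcal/mol to +6.1 kcal/mol: this step lies inside that span. What carries over to a next step computed alike is the barrier at B3LYP-D3(BJ)/def2-SVP plus the class's median, with an allowance of 0.9 kcal/mol, as an estimate of the barrier at ωB97M-V/def2-TZVP: no fewer than eight of ten counted steps lay within the allowance. The bare distance between this step's two barriers is 5.4 kcal/mol; the median puts the sum at 29.6 kcal/mol, a distance of 0.0 kcal/mol: within the allowance. This step is one of the 284 steps counted.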